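`O=[C:2]=[CH:1]Br.CC(C)(C)OC[CH:3]=[O:4]`

C1 carries the bromine and one hydrogen, and it is double-bonded to C2. C2 carries a doubly bonded oxygen, so `O=[C:2]=[CH:1]Br` has two cumulated double bonds. C3 is the aldehyde carbon of `CC(C)(C)OC[CH:3]=[O:4]`. It carries one hydrogen and a methylene group, and that methylene links through an ether oxygen to a tert-butyl group. O4 is the carbonyl oxygen on C3.

Now the bonds. C1-C3 forms. C2-O4 forms. C1-C2 drops to a single bond. C3-O4 drops to a single bond. The drawn product `CC(C)(C)OC[C@H]1OC(=O)[C@@H]1Br` holds a ring of four atoms.

I have one saddle point to deal with. How high is it? What kind of energy am I quoting? From which zero am I counting? I need a convention before I write down any number. Unless something else is named, an energy here is an electronic energy at ωB97M-V/def2-TZVP on geometries from B3LYP-D3(BJ)/def2-SVP in the gas phase, and a barrier is counted from the separated molecules.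

I start with the bare quantity. The saddle point has an 18.9 kcal/mol barrier in electronic energy above the separated molecules at ωB97M-V/def2-TZVP//B3LYP-D3(BJ)/def2-SVP in the gas phase.

Next comes the zero-point term. I note a 20.5 kcal/mol barrier in electronic energy with zero-point energy above the separated molecules at ωB97M-V/def2-TZVP//B3LYP-D3(BJ)/def2-SVP in the gas phase.

Then the next term. For this step I write a 19.9 kcal/mol barrier in enthalpy above the separated molecules at ωB97M-V/def2-TZVP//B3LYP-D3(BJ)/def2-SVP in the gas phase. The enthalpy of activation is the heat taken up at constant pressure in going from the starting molecules to the saddle point.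

Next in line, the calculation arrives at a 32.9 kcal/mol barrier in free energy (harmonic, 1 atm) above the separated molecules at ωB97M-V/def2-TZVP//B3LYP-D3(BJ)/def2-SVP in the gas phase.

I turn to the treatment of the low modes. Here I have a 34.0 kcal/mol barrier in free energy (low modes after Grimme, 1 atm) above the separated molecules at ωB97M-V/def2-TZVP//B3LYP-D3(BJ)/def2-SVP in the gas phase.

The standard state remains. I change it and keep the low modes as they are. That leaves a 32.1 kcal/mol barrier in free energy (low modes after Grimme, 1 M) above the separated molecules at ωB97M-V/def2-TZVP//B3LYP-D3(BJ)/def2-SVP in the gas phase.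

That settles the kinds of energy. Now I move the zero. I go back to the bare quantity, and the same saddle point now has a 24.4 kcal/mol barrier in electronic energy above the complex of the two partners at ωB97M-V/def2-TZVP//B3LYP-D3(BJ)/def2-SVP in the gas phase.

One more count from this zero remains, with the low modes as before. I end on a 26.9 kcal/mol barrier in free energy (low modes after Grimme, 1 atm) above the complex of the two partners at ωB97M-V/def2-TZVP//B3LYP-D3(BJ)/def2-SVP in the gas phase.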